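The five-membered ring `Cl[C:5]1=[CH:6]C[CH:7]=[CH:2]1` carries a chlorine on C5, and C5 stands next to C6, one of the two ends of the diene. The other end, C7, is bonded to C2 and to the ring methylene that also joins C6. The chlorine therefore sits on an inner diene carbon, and neither end bears it. The imine `C/[N:8]=[CH:1]/C1OCCO1` has a methyl group on N8 and a dioxolane ring on C1, and these two atoms share the double bond. Each molecule offers two reacting ends, so two pairings exist. In the meta pairing, drawn as `Cl[C:5]1=[CH:6]C[CH:7]=[CH:2]1.C/[N:8]=[CH:1]/C1OCCO1>>C[N:8]1[C@@H:7]2C[C@@H:6]([C:5](Cl)=[CH:2]2)[C@@H:1]1C1OCCO1`, C6-C1 and C7-N8 form. In the para pairing, drawn as `Cl[C:5]1=[CH:6]C[CH:7]=[CH:2]1.C/[N:8]=[CH:1]/C1OCCO1>>C[N:8]1[C@@H:6]2C[C@@H:7]([CH:2]=[C:5]2Cl)[C@@H:1]1C1OCCO1`, C7-C1 and C6-N8 form. Along each path C5-C2 rises to a double bond, while C5-C6, C2-C7 and C1-N8 drop to single bonds. Each pairing comes as an exo and an endo path. These two make the same bonds and give products that differ in configuration at C1: `CN1[C@H]2C=C(Cl)[C@H](C2)[C@@H]1C1OCCO1` and `CN1[C@H](C2OCCO2)[C@H]2C[C@@H]1C=C2Cl` for the meta pairing, `CN1[C@@H]2C[C@@H](C=C2Cl)[C@@H]1C1OCCO1` and `CN1[C@@H]2C[C@@H](C=C2Cl)[C@H]1C1OCCO1` for the para pairing.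

From these structures the forecaster reasoned that C1 would be the electrophilic end of the imine. The chlorine was thought to act as a weak lone-pair donor that would raise the coefficient at C6. C1 should therefore prefer C6, and the para paths should have the greater barriers. The forecaster argued that a single chlorine would give a small but consistent gap between the pairings. Within each pairing the exo path was expected to have the smaller barrier. The forecaster reasoned that the dioxolane group would be the larger of the two groups on the imine, and that its oxygen lone pairs would face the diene on the endo paths. That difference should stay smaller than the gap between the pairings.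

The level is ωB97M-V/def2-TZVP//B3LYP-D3(BJ)/def2-SVP in the gas phase, the energies are given in electronic energy and a barrier is counted from the separated molecules, unless something else is named. On the four barriers, the blind forecast that the barriers would rise in the order the exo meta path, the endo meta path, the exo para path and the endo para path does not hold: in rising order of the barrier in electronic energy above the separated molecules at ωB97M-V/def2-TZVP//B3LYP-D3(BJ)/def2-SVP in the gas phase: the exo meta path, 20.2 kcal/mol, and the exo para path, 21.0 kcal/mol, about the same; the endo para path, 23.5 kcal/mol, and the endo meta path, 23.8 kcal/mol, about the same.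

For the two exo paths, the barrier in electronic energy above the separated molecules at ωB97M-V/def2-TZVP//B3LYP-D3(BJ)/def2-SVP in the gas phase of the exo meta path and that of the exo para path lie 0.8 kcal/mol apart, which counts as about the same. The exo meta path and the exo para path lie too close to name a winner. Set beside the exo meta path, the barrier in electronic energy above the separated molecules at ωB97M-V/def2-TZVP//B3LYP-D3(BJ)/def2-SVP in the gas phase of the endo para path lies 3.3 kcal/mol above that of the exo meta path. Within the meta pairing, the barrier in electronic energy above the separated molecules at ωB97M-V/def2-TZVP//B3LYP-D3(BJ)/def2-SVP in the gas phase of the endo meta path lies 3.6 kcal/mol above that of the exo meta path.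

What do the saddle points look like? At each transition state the reacting atoms form a ring of six atoms. For how far each bond has come, by bond order is meant the Wiberg bond order in the IAO basis, at B3LYP-D3(BJ)/def2-SVP. In this measure, the transition state is central in all four paths. The exo meta path comes to a transition state with 2.05 Å for C6-C1 and 2.21 Å for C7-N8 at the transition state of the exo meta path. There, C6-C1 has made 48% of its change in bond order, and C7-N8 has made 35% of its change in bond order. The endo meta path shows 2.06 Å for C6-C1 and 2.18 Å for C7-N8 at the transition state of the endo meta path. At this point C6-C1 has made 49% of its change in bond order, and C7-N8 has made 37% of its change in bond order. On the para side, the exo path has 2.08 Å for C7-C1 and 2.16 Å for C6-N8 at the transition state of the exo para path. Here C7-C1 has made 47% of its change in bond order, and C6-N8 has made 38% of its change in bond order. The endo para path has 2.08 Å for C7-C1 and 2.16 Å for C6-N8 at the transition state of the endo para path. In this structure C7-C1 has made 47% of its change in bond order, and C6-N8 has made 38% of its change in bond order.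

Beyond the saddle points lie the four bridged products. For these, in rising order of the reaction energy in electronic energy between the separate, relaxed molecules of the two sides at ωB97M-V/def2-TZVP//B3LYP-D3(BJ)/def2-SVP in the gas phase: the exo para path, -23.3 kcal/mol, and the exo meta path, -22.9 kcal/mol, about the same; the endo para path, -20.1 kcal/mol, and the endo meta path, -19.5 kcal/mol, about the same.

Does the reaction energy go along with the barrier here?

Among the four paths, in every pair that differs in both, the lower barrier in electronic energy above the separated molecules at ωB97M-V/def2-TZVP//B3LYP-D3(BJ)/def2-SVP in the gas phase goes with the lower reaction energy between the separate, relaxed molecules of the two sides.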